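`[H]/N=C\[C:6](/C=[C:1](/C)[CH2:5][OH:9])=[O:3]`

Six atoms make up the ring in which the bonds change at the saddle point: C1, C5, O9, H9, O3 and C6. The starting material is `[H]/N=C\C(=O)/C=C(/C)CO`, written with labels as `[H]/N=C\[C:6](/C=[C:1](/C)[CH2:5][OH:9])=[O:3]`. In it C1 is an alkene carbon that carries a methyl group and the hydroxymethyl carbon C5. O9 sits on C5 and holds H9. The ketone carbon C6, with its oxygen O3, is joined to the other alkene carbon.

The changes can be read off the drawn structures by going round these atoms. O9-H9 breaks and O3-H9 forms, so the hydrogen passes from the alcohol oxygen to the ketone oxygen. C5-C1 breaks, and C5 leaves with O9; C5-O9 rises to a double bond in the fragment `C=O`. C6-C1 forms, and C6-O3 drops to a single bond. C6 and C1 are both joined to the same alkene carbon, so a ring of three carbons closes in the product `[H]/N=C\[C:6]1([OH:3])C=[C:1]1C`, with the hydroxyl group and the imine side chain on C6.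

The structures say which bonds change; they give no height for the climb. How high is the barrier, and where does the product pair lie against the starting material? How does each value move when the same stationary points are evaluated with another functional and basis set? On the convention used here, what follows is electronic energy at B3LYP-D3(BJ)/def2-SVP in the gas phase wherever nothing else is named, with each barrier counted from the minimum at the reactant end of the path.

For the step the calculation gives a 75.2 kcal/mol barrier in electronic energy above the minimum at the reactant end of the path at B3LYP-D3(BJ)/def2-SVP in the gas phase. Across the whole path it gives a reaction energy of 48.4 kcal/mol in electronic energy between the minima at the two ends of the path at B3LYP-D3(BJ)/def2-SVP in the gas phase.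

The next functional is applied as single points. The calculation then gives a 78.5 kcal/mol barrier in electronic energy above the minimum at the reactant end of the path at M06-2X/def2-TZVP//B3LYP-D3(BJ)/def2-SVP in the gas phase. According to the calculation, going from B3LYP-D3(BJ)/def2-SVP to M06-2X/def2-TZVP//B3LYP-D3(BJ)/def2-SVP, in electronic energy in the gas phase, raises the barrier, counted from the minimum at the reactant end of the path, by 3.3 kcal/mol. For the two ends it gives a reaction energy of 44.9 kcal/mol in electronic energy between the minima at the two ends of the path at M06-2X/def2-TZVP//B3LYP-D3(BJ)/def2-SVP in the gas phase.

The third functional is treated in the same manner. Here the calculation gives an 80.6 kcal/mol barrier in electronic energy above the minimum at the reactant end of the path at ωB97M-V/def2-TZVP//B3LYP-D3(BJ)/def2-SVP in the gas phase, and for the two ends a reaction energy of 47.5 kcal/mol in electronic energy between the minima at the two ends of the path at ωB97M-V/def2-TZVP//B3LYP-D3(BJ)/def2-SVP in the gas phase. Against the level of the geometries, the calculation finds that going from B3LYP-D3(BJ)/def2-SVP to ωB97M-V/def2-TZVP//B3LYP-D3(BJ)/def2-SVP, in electronic energy in the gas phase, raises the barrier, counted from the minimum at the reactant end of the path, by 5.3 kcal/mol.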